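Start from the drawing of `O=[S:6]1(=O)[CH2:1][CH:5]=[CH:8][C@@H:4]1c1cccc(F)c1`. It has a five-membered ring with one sulfur, and the sulfur carries two oxo groups. On one side of the sulfur stands C1, a plain methylene. On the other side stands C4, which bears one hydrogen and a phenyl ring with a fluorine meta to the point of attachment. C5 and C8 complete the ring, joined by its double bond, with C5 attached to C1 and C8 attached to C4.

In this step C1-S6 breaks and C4-S6 breaks, and `O=S=O` leaves. The carbon chain remains as the diene `[CH2:1]=[CH:5]/[CH:8]=[CH:4]\c1cccc(F)c1`: C1-C5 rises to a double bond, C8-C4 rises to a double bond, and C5-C8 drops to a single bond.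

The saddle point and the minima on both sides were optimised at B3LYP-D3(BJ)/def2-SVP. Every other level here is a single point on those geometries. Open questions: how high is the barrier at the level of the geometry, what is the reaction energy there, and how far do the numbers differ from level to level?

For the numbers, unless something else is named, an energy here is an electronic energy at B3LYP-D3(BJ)/def2-SVP in the gas phase, and a barrier is counted from the reactant at its lowest located minimum. The calculation finds a barrier of 19.2 kcal/mol in electronic energy above the reactant at its lowest located minimum at B3LYP-D3(BJ)/def2-SVP in the gas phase. For the two sides of the step it has a 6.3 kcal/mol reaction energy in electronic energy between the separate, relaxed molecules of the two sides at B3LYP-D3(BJ)/def2-SVP in the gas phase.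

Next level: B3LYP/def2-SVP, the same basis set with the dispersion term left off. Here the step has a barrier of 19.9 kcal/mol in electronic energy above the reactant at its lowest located minimum at B3LYP/def2-SVP//B3LYP-D3(BJ)/def2-SVP in the gas phase. The two sides come out with a -2.4 kcal/mol reaction energy in electronic energy between the separate, relaxed molecules of the two sides at B3LYP/def2-SVP//B3LYP-D3(BJ)/def2-SVP in the gas phase. As for the dispersion term itself, at B3LYP-D3(BJ)/def2-SVP, in electronic energy, the D3(BJ) dispersion term moves the barrier, counted from the reactant at its lowest located minimum, by 0.7 kcal/mol, which counts as about the same.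

Then on to M06-2X/6-311+G(d,p). This single point yields a barrier of 28.7 kcal/mol in electronic energy above the reactant at its lowest located minimum at M06-2X/6-311+G(d,p)//B3LYP-D3(BJ)/def2-SVP in the gas phase. For the two sides it yields a 12.2 kcal/mol reaction energy in electronic energy between the separate, relaxed molecules of the two sides at M06-2X/6-311+G(d,p)//B3LYP-D3(BJ)/def2-SVP in the gas phase. Set against B3LYP-D3(BJ)/def2-SVP, M06-2X/6-311+G(d,p)//B3LYP-D3(BJ)/def2-SVP raises the barrier, counted from the reactant at its lowest located minimum, by 9.4 kcal/mol, both in electronic energy in the gas phase.

One level remains. The saddle point comes with a barrier of 32.4 kcal/mol in electronic energy above the reactant at its lowest located minimum at PBE0-D3(BJ)/def2-TZVP//B3LYP-D3(BJ)/def2-SVP in the gas phase. The two sides come with a 21.9 kcal/mol reaction energy in electronic energy between the separate, relaxed molecules of the two sides at PBE0-D3(BJ)/def2-TZVP//B3LYP-D3(BJ)/def2-SVP in the gas phase. Set against B3LYP-D3(BJ)/def2-SVP, PBE0-D3(BJ)/def2-TZVP//B3LYP-D3(BJ)/def2-SVP raises the barrier, counted from the reactant at its lowest located minimum, by 13.1 kcal/mol, both in electronic energy in the gas phase.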